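`FC(F)(F)[C:9]#[N+:6][O-:4].COC(=O)[C:3](Cl)=[CH2:8]`

The ring of atoms in which the bonds change holds five atoms at the saddle point, C9, N6, O4, C8 and C3, in this reaction: `FC(F)(F)[C:9]#[N+:6][O-:4].COC(=O)[C:3](Cl)=[CH2:8]>>COC(=O)[C@:3]1(Cl)[C:9](C(F)(F)F)=[N:6][O:4][CH2:8]1`. As drawn, from left to right, this step is a 1,3-dipolar cycloaddition of a nitrile oxide to an alkene.

The nitrile oxide `[O-:4][N+:6]#[C:9]C(F)(F)F` brings three of the reacting atoms, in a row: C9, N6 and O4. C9 carries a trifluoromethyl group and is drawn with a triple bond to N6. N6 bears a formal positive charge, and O4, bonded to N6 and to nothing else, bears a formal negative charge. The alkene `[CH2:8]=[C:3](Cl)C(=O)OC` brings the other two reacting atoms, C3 and C8, joined by a double bond. C3 is the substituted end: it carries a chlorine atom and a methyl ester group, attached through the carbonyl carbon. C8 is a methylene end with two hydrogens and no other group.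

Two bonds form in this step, one at each end of the nitrile oxide. C9-C3 is a new carbon-carbon bond, between the carbon with the trifluoromethyl group and the carbon with the chlorine. O4-C8 is a new carbon-oxygen bond at the methylene end. C9-N6 drops to a double bond, and C3-C8 drops to a single bond.

The product `COC(=O)[C@@:3]1(Cl)[CH2:8][O:4][N:6]=[C:9]1C(F)(F)F` has a new five-membered ring in which oxygen and nitrogen stand next to each other. The formal charges on N6 and O4 are gone. C3 now bears the chlorine, the ester group and two ring bonds, and it is drawn as a stereocentre.

Counted from the separated molecules; in this class two molecules meet at the saddle point; all at B3LYP-D3(BJ)/def2-SVP in the gas phase, the geometries and harmonic frequencies too. Added here is the change in zero-point energy, the energy that a molecule's vibrations keep even at absolute zero. 8.1 kcal/mol in electronic energy, 8.7 kcal/mol with zero-point energy: a correction of +0.6 kcal/mol. Over 1,460 counted reactions of the class: a median of +0.8 kcal/mol, +0.2 kcal/mol to +1.2 kcal/mol for four in five. Among these reactions a correction of +0.8 kcal/mol brought the electronic barrier to the one with zero-point energy, within a margin of 0.6 kcal/mol, in at least four cases in five. 8.1 kcal/mol plus 0.8 kcal/mol makes 8.9 kcal/mol; computed: 8.7 kcal/mol; the gap, 0.2 kcal/mol, lies inside the margin.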